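Which bonds have to be made and broken in `C[C:1](Cl)=[CH2:10].C[C:5](=[O:9])[O:4][OH:7]>>C[C@:1]1(Cl)[CH2:10][O:7]1.C[C:5]([OH:9])=[O:4]`, from C10-O7 to O7-O4? As drawn, from left to right, this step is an epoxidation of an alkene by a peracid (the Prilezhaev reaction).

Take the two molecules one at a time, and keep your eye on the labels. The alkene `[CH2:10]=[C:1](C)Cl` has three carbons, and its double bond joins C1 to C10. C1 carries a chlorine atom and a methyl group; C10 is a methylene end with two hydrogens. So you have one alkene carbon with two substituents and one with none.

Now the peracid `C[C:5](=[O:9])[O:4][OH:7]`. A methyl group stands on C5, and C5 holds O9 by a double bond and O4 by a single bond. O4 is joined to O7, and O7 carries H7, so you can read a chain from C5 through O4 and O7 out to H7.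

What has to happen at O7? It starts with two neighbours, O4 and H7, and keeps neither: O7-O4 breaks and O7-H7 breaks. Its new neighbours are the two alkene carbons: C10-O7 forms and C1-O7 forms. And the double bond of the alkene? C10-C1 drops to a single bond, and the two carbons stay joined.

Where does H7 end up? On O9, the carbonyl oxygen of the peracid: H7-O9 forms. C5-O9 drops to a single bond, and O4-C5 rises to a double bond.

What is new in the products, then? `C[C@:1]1(Cl)[CH2:10][O:7]1` is an epoxide: a three-membered ring of C1, C10 and O7, with the chlorine atom and the methyl group still on C1. `CC(=O)O` is acetic acid, the peracid minus O7.

In this class two molecules meet at the saddle point; level, geometries and harmonic frequencies: B3LYP-D3(BJ)/def2-SVP; ideal gases, 298.15 K, 1 atm each; barriers count from the separated molecules. From electronic to Gibbs free energy a barrier adds three changes: zero-point energy, thermal enthalpy, and entropy times minus the temperature. In electronic energy 14.4 kcal/mol, in free energy 25.2 kcal/mol: this reaction's correction comes to +10.8 kcal/mol. The entropy term alone comes to +11.1 kcal/mol: at the saddle point two molecules move as one unit, and free motion has turned into vibration. 177 reactions counted for the class: a median correction of +10.8 kcal/mol, four in five between +10.2 kcal/mol and +11.8 kcal/mol; here it lies inside that range. For a further reaction of the class: its electronic barrier plus 10.8 kcal/mol, margin 1.0 kcal/mol: enough in at least four of five counted reactions. Here: 25.2 kcal/mol by the sum, 25.2 kcal/mol by the calculation: 0.0 kcal/mol apart, inside the margin.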